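`O=[S@:4]1[CH2:5][C:8](c2ccc(F)cc2)=[CH:3][CH2:6][O:7]1`

Let us start with what hangs on the ring, atom by atom. S4 carries a doubly bonded oxygen outside the ring, and its two ring neighbours are C5, a methylene carbon, and O7. O7 is bonded to C6, a second methylene carbon. So C5 has S4 on one side and C8 on the other, and C6 has O7 on one side and C3 on the other. C8 bears the para-fluorophenyl group and is doubly bonded to C3, a ring carbon with one hydrogen. The ring as drawn has six members, with sulfur and oxygen adjacent, and the aryl group sits on an alkene carbon next to the methylene carbon attached to sulfur.

Here is the step as drawn: `O=[S@:4]1[CH2:5][C:8](c2ccc(F)cc2)=[CH:3][CH2:6][O:7]1>>O=[S:4]=[O:7].Fc1ccc([C:8](=[CH2:5])[CH:3]=[CH2:6])cc1`.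

The step drawn here, read from left to right, is a retro-hetero-Diels-Alder loss of sulfur dioxide from a sultine to a diene.

Reading across the arrow, C5-S4 breaks and C6-O7 breaks, and the ring is gone. C5 and C6 each lose one ring neighbour, while C8 and C3 keep all of theirs. On the sulfur side, O7-S4 rises to a double bond, so S4 carries two doubly bonded oxygens on the right of the arrow. On the carbon side, C5-C8 rises to a double bond, C3-C6 rises to a double bond, and C8-C3 drops to a single bond. The aryl group stays on C8, now an inner carbon of the diene.

For all that comes, energies are given in electronic energy at B3LYP-D3(BJ)/def2-SVP in the gas phase, unless something else is named, and a barrier is counted from the minimum at the reactant end of the path; the bond orders are of Wiberg's kind, in the IAO basis. The path computed for this step runs through the exo saddle point, though the endo one is lower in energy.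

Our eyes go to C5 and S4, and to C6 and O7. 1% into the stretch of the path in which the bonds change, the electronic energy at B3LYP-D3(BJ)/def2-SVP in the gas phase stands at 2.7 kcal/mol above the minimum at the reactant end of the path; C5-S4 is 1.99 Å long (bond order 0.75), C6-O7 is 1.48 Å long (0.89).

The path runs in one stage.

Where does the transition state lie? The transition state comes at 38% of the stretch of the path in which the bonds change.

How high does it stand? The calculation finds a barrier of 18.0 kcal/mol in electronic energy above the minimum at the reactant end of the path at B3LYP-D3(BJ)/def2-SVP in the gas phase. Beside it stands a barrier of 22.8 kcal/mol in electronic energy above the minimum at the reactant end of the path at ωB97M-V/def2-TZVP//B3LYP-D3(BJ)/def2-SVP in the gas phase.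

How far have the bond changes come at that saddle point, taken over all of them? Judged by how far the bond changes have come at the transition state, 54% on average (under 40% early, over 60% late), the transition state is central; the per cent of the stretch says where it lies on the way, which is another measure.

Past the saddle point, we return to C5 and S4, and to C6 and O7. 99% into the stretch of the path in which the bonds change, the electronic energy at B3LYP-D3(BJ)/def2-SVP in the gas phase stands at 8.8 kcal/mol above the minimum at the reactant end of the path; C5-S4 is 2.78 Å long (bond order 0.10), C6-O7 is 2.75 Å long (0.03).

The point at 99% of that stretch is not the path's end: its energy stands 2.3 kcal/mol above the minimum at the product end of the path. The step carries a reaction energy in electronic energy between the minima at the two ends of the path at B3LYP-D3(BJ)/def2-SVP in the gas phase that comes to 6.5 kcal/mol.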